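We start with what sits on the reacting atoms, reading forward through `c1ccc([C:8]#[N+:5][S-:3])cc1.c1cncc(C[C:4]#[CH:6])c1>>c1ccc(-[c:8]2[n:5][s:3][c:4](Cc3cccnc3)[cH:6]2)cc1`. In the first molecule a phenyl ring sits on C8, and C8 is triply bonded to N5. N5 carries the positive charge, and S3, bonded to N5, carries the negative one. In the second molecule C6 is the terminal alkyne carbon with its hydrogen, while C4 carries a methylene group that leads on to a pyridine ring. Two bonds must form: C8-C6 and S3-C4. As drawn, from left to right, this step is a 1,3-dipolar cycloaddition of a nitrile sulfide to an alkyne.

What would we say about the climb from these structures? The forecaster reasoned that this dipole is a high-energy species with a weak nitrogen-sulfur linkage. It reasoned that the phenyl group on C8 would stabilise the dipole slightly and raise the barrier a little. The forecaster judged that the pyridylmethyl group would neither activate nor retard the alkyne much because it does not conjugate with the triple bond. As for the overall energy, the forecaster reasoned that two pi bonds are traded for two sigma bonds. It argued that the weak nitrogen-sulfur multiple bonding would give way to the stabilisation of the new ring. The forecaster concluded that both gains would add to the energy released.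

Now we fix our convention: unless something else is named, barriers are counted from the separated molecules and given in electronic energy, in the gas phase, at ωB97M-V/def2-TZVP//B3LYP-D3(BJ)/def2-SVP. For this saddle point the calculation gives a barrier that comes to 11.2 kcal/mol above the separated molecules, in electronic energy at ωB97M-V/def2-TZVP//B3LYP-D3(BJ)/def2-SVP in the gas phase. The blind forecast of 11.0 kcal/mol for the barrier in electronic energy above the separated molecules at ωB97M-V/def2-TZVP//B3LYP-D3(BJ)/def2-SVP in the gas phase turned out 0.2 kcal/mol too low, which counts as a hit.

But we can also ask where the count begins. The two partners can meet first and rest in a minimum at the reactant end of the path. From that zero we get a barrier that comes to 21.7 kcal/mol above the complex of the two partners, in electronic energy at ωB97M-V/def2-TZVP//B3LYP-D3(BJ)/def2-SVP in the gas phase. Let us now look at the gap between the two zeros on the geometry's own footing. Counted from the complex of the two partners the barrier in electronic energy at B3LYP-D3(BJ)/def2-SVP in the gas phase is 12.2 kcal/mol higher than counted from the separated molecules. Keep basis-set superposition in mind: with a double-zeta basis, partners that sit close use each other's basis functions, so the complex and the saddle point both come out a few kcal/mol too low relative to the separated molecules.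

Next we keep the geometries and change the method. Side by side, the barrier in electronic energy above the separated molecules in the gas phase, always with the saddle point and the minima on both sides as optimised at B3LYP-D3(BJ)/def2-SVP, comes to 7.2 kcal/mol at B3LYP-D3(BJ)/def2-SVP, 6.9 kcal/mol at B3LYP-D3(BJ)/6-31G(d), 6.9 kcal/mol at PBE0-D3(BJ)/def2-SVP and 11.2 kcal/mol at ωB97M-V/def2-TZVP. Taking one neighbour, from B3LYP-D3(BJ)/def2-SVP to B3LYP-D3(BJ)/6-31G(d)//B3LYP-D3(BJ)/def2-SVP the barrier, counted from the separated molecules, moves by 0.3 kcal/mol: the two values count as about the same; both barriers are in electronic energy in the gas phase. Likewise, from B3LYP-D3(BJ)/def2-SVP to PBE0-D3(BJ)/def2-SVP//B3LYP-D3(BJ)/def2-SVP the barrier, counted from the separated molecules, moves by 0.3 kcal/mol: the two values count as about the same; both barriers are in electronic energy in the gas phase.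

Where does the step lead? The path closes on a reaction energy that comes to -76.0 kcal/mol between the minima at the two ends of the path, in electronic energy at ωB97M-V/def2-TZVP//B3LYP-D3(BJ)/def2-SVP in the gas phase. The same path also shows a reaction energy that comes to -68.3 kcal/mol between the minima at the two ends of the path, in electronic energy at B3LYP-D3(BJ)/def2-SVP in the gas phase. The separate molecules give a reaction energy that comes to -86.5 kcal/mol between the separate, relaxed molecules of the two sides, in electronic energy at ωB97M-V/def2-TZVP//B3LYP-D3(BJ)/def2-SVP in the gas phase. The blind forecast of -75.0 kcal/mol for the reaction energy in electronic energy between the separate, relaxed molecules of the two sides at ωB97M-V/def2-TZVP//B3LYP-D3(BJ)/def2-SVP in the gas phase turned out 11.5 kcal/mol too high.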